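`[CH3:5][OH:3].COC[C:9](c1ccco1)=[O:4]>>[CH2:5]=[O:3].COC[C@H:9](c1ccco1)[OH:4]`

`[CH3:5][OH:3].COC[C:9](CC(C)C)=[O:4]>>[CH2:5]=[O:3].COC[C@H:9](CC(C)C)[OH:4]`

The two reactions drawn here belong to one class: read from left to right, each is an uncatalysed transfer of two hydrogens from an alcohol to a carbonyl group.

The single change between the two structures is the group on C9: a 2-furyl group in the 2-furyl member, an isobutyl group in the isobutyl member. The 2-furyl group is a furan ring joined through the carbon next to its ring oxygen. That ring holds five atoms, one of them oxygen. The isobutyl group is a methylene carbon attached to a carbon that bears two methyl groups. In both members C9 is the carbonyl carbon of a ketone, and it carries the changed group, the carbonyl oxygen O4 and a methoxymethyl group. The changed group stands directly on an atom that gains a bond. The other reactant is methanol in both members, with H3 on O3 and H5 on C5. In each reaction H5-C9 and H3-O4 form, while H5-C5 and O3-H3 break. C9-O4 drops to a single bond, and C5-O3 rises to a double bond. The products are formaldehyde and a secondary alcohol, in which C9 carries the former H5, the hydroxyl oxygen O4 with the former H3, the methoxymethyl group and the changed group. C9 is drawn there as a stereocentre of one configuration.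

No lower barrier is named where the two lie within 1.0 kcal/mol; all barriers here come from one level, B3LYP-D3(BJ)/def2-SVP, in the gas phase; both kinds of energy rest on the geometries computed at B3LYP-D3(BJ)/def2-SVP, and the harmonic frequencies are computed there too; for either member a barrier is the height above the separated molecules; 298.15 K and 1 atm, ideal gas, are the conditions of the free energies; at the saddle point the two molecules move as one: of two molecules' translation and rotation only one molecule's is left, and the free energy counts that loss where the electronic energy does not.

The 2-furyl member comes to a barrier of 24.6 kcal/mol in electronic energy, the isobutyl member to one of 22.3 kcal/mol; the isobutyl member's is the lower by 2.3 kcal/mol.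

In free energy the barrier is 32.5 kcal/mol for the 2-furyl member and 32.2 kcal/mol for the isobutyl member; at 0.3 kcal/mol apart the two are too close to call.

From electronic energy to free energy the 2-furyl member's barrier moves by +7.9 kcal/mol and the isobutyl member's by +9.9 kcal/mol; the gap between the two, counted as the isobutyl member's barrier less the 2-furyl member's, changes from -2.3 kcal/mol to -0.3 kcal/mol, by 2.0 kcal/mol.

Among 251 counted pairs that 227 reactions of the class form, 9.8 kcal/mol is the median size of a barrier's move and 0.5 kcal/mol that of a gap's; eight of ten gaps move by 0.9 kcal/mol or less; where the gap is called in electronic energy, in 135 pairs, the order holds in free energy in 109, turns in none and is too close to call in 26; this pair is among those counted.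

When a further pair of the class is taken up, take the gap in electronic energy as the estimate of the gap in free energy, usually to within 0.9 kcal/mol; a single barrier is another matter: its median move, 9.8 kcal/mol, is at least twice the gap's, 0.5 kcal/mol; what is counted is what the change of the kind of energy does to a pair's gap, not the error of the harmonic treatment.

Worked on this pair: a move of 2.0 kcal/mol, beyond the allowance of 0.9 kcal/mol; the order of the two is called in electronic energy and too close to call in free energy.

How often such an estimate holds was counted on some computed cases of the class; for further cases it may hold less often.

Outside that comparison, on the same geometries, the more reliable ωB97M-V/def2-TZVP gives electronic barriers of 32.9 kcal/mol for the 2-furyl member and 31.3 kcal/mol for the isobutyl member.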